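As drawn, `CC(C)O[C:3]([CH2:7][CH2:5][CH:8]=[CH2:6])=[CH2:1]` is a chain of six reacting carbons with a methylene end at each terminus, C1 and C6. C3 carries the isopropoxy group through its oxygen, and C8 carries only a hydrogen. Between C3 and C8 lie the two saturated carbons C7 and C5. In the step `CC(C)O[C:3]([CH2:7][CH2:5][CH:8]=[CH2:6])=[CH2:1]>>CC(C)O[C:3](=[CH2:7])[CH2:1][CH2:6][CH:8]=[CH2:5]` the bond C6-C1 forms and C5-C7 breaks. C3-C1 drops to a single bond and C7-C3 rises to a double bond; likewise C6-C8 drops to a single bond and C8-C5 rises to a double bond. The reacting atoms form a ring of six atoms at the transition state, in the chair shape. The isopropoxy group stays on C3 throughout, and the product `C=CCCC(=C)OC(C)C` is written with the same plain structure as the reactant.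

The forecaster reasoned that the product is the same molecule with permuted labels, so that the reaction energy should vanish. For the barrier, the forecaster argued that the alkoxy oxygen on C3 would feed electron density into the delocalised six-carbon array. It reasoned that this should stabilise the transition state relative to the reactant, since the oxygen lone pair was thought to conjugate there only with an ordinary double bond. The barrier was therefore expected to lie below that of the unsubstituted parent diene.

A convention is needed at this point: energies are given in electronic energy at ωB97M-V/def2-TZVP//B3LYP-D3(BJ)/def2-SVP in the gas phase, unless something else is named, and a barrier is counted from the reactant at its lowest located minimum. For the chair saddle point the calculation gives a 40.6 kcal/mol barrier in electronic energy above the reactant at its lowest located minimum at ωB97M-V/def2-TZVP//B3LYP-D3(BJ)/def2-SVP in the gas phase. On the height of the climb, the blind forecast of 30.0 kcal/mol for the barrier in electronic energy above the reactant at its lowest located minimum at ωB97M-V/def2-TZVP//B3LYP-D3(BJ)/def2-SVP in the gas phase was 10.6 kcal/mol too low. The blind forecast of 0.0 kcal/mol for the reaction energy in electronic energy between the separate, relaxed molecules of the two sides at ωB97M-V/def2-TZVP//B3LYP-D3(BJ)/def2-SVP in the gas phase was exactly right, which counts as a hit.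

The same saddle point carries other numbers when the kind of energy is changed. With vibrations included, going from electronic energy to electronic energy with zero-point energy at B3LYP-D3(BJ)/def2-SVP in the gas phase lowers the barrier, counted from the reactant at its lowest located minimum, by 1.1 kcal/mol. The enthalpy of activation is the difference in enthalpy between the transition state and the reactant, which adds thermal terms to the electronic and zero-point energies. For this step, going from electronic energy to enthalpy at B3LYP-D3(BJ)/def2-SVP in the gas phase lowers the barrier, counted from the reactant at its lowest located minimum, by 1.7 kcal/mol. Next in the series is a 40.9 kcal/mol barrier in free energy (harmonic, 1 atm) above the reactant at its lowest located minimum at ωB97M-V/def2-TZVP//B3LYP-D3(BJ)/def2-SVP in the gas phase. Treating the low modes differently yields a 40.3 kcal/mol barrier in free energy (low modes after Grimme, 1 atm) above the reactant at its lowest located minimum at ωB97M-V/def2-TZVP//B3LYP-D3(BJ)/def2-SVP in the gas phase. Changing the standard state leaves a 40.9 kcal/mol barrier in free energy (harmonic, 1 M) above the reactant at its lowest located minimum at ωB97M-V/def2-TZVP//B3LYP-D3(BJ)/def2-SVP in the gas phase.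

The starting point of the count is a separate matter. Followed back from the saddle point, the path ends in a minimum of its own, and from there the computed figure is a 37.1 kcal/mol barrier in electronic energy above the minimum at the reactant end of the path at ωB97M-V/def2-TZVP//B3LYP-D3(BJ)/def2-SVP in the gas phase.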